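`C=C[N:2](O)[CH2:8][CH2:1]C`

A hydroxy group, a vinyl group and a propyl chain sit on N2 in the reactant of this step, and the chain is bonded to N2 through C8, one of the reacting atoms: `C=C[N:2](O)[CH2:8][CH2:1]C>>[H]/[C-:8]=[N+:2](\O)C=C.C[CH3:1]`. What changes in this step is this: a carbon-hydrogen bond forms, a carbon-carbon bond breaks, a carbon-hydrogen bond breaks and a carbon-nitrogen single bond becomes a double bond; the class of this step holds steps that start from one molecule, taken from two public data sets and computed anew, that share one pattern of such changes with it. For the class it counts which bonds change and which of them share an atom, nothing else in the molecule; no member has more than 10 non-hydrogen atoms. The reactant `C=C[N:2](O)[CH2:8][CH2:1]C` is a single molecule with no formal charge. C8 is a methylene carbon bearing H8 and a second hydrogen, and it is the only carbon of the chain bonded to nitrogen. Its neighbour C1 is also a methylene carbon, and C1 carries the terminal methyl group of the chain. Three of the bonds that change meet at these atoms: C8-C1 breaks, C8-H8 breaks and C1-H8 forms. H8 is the atom that changes partner, from C8 to C1. The fourth change lies on the other side of C8, where C8-N2 rises to a double bond. At the saddle point C1, C8 and H8 form a three-membered ring, with N2 outside it. The one molecule gives two. In `[H]/[C-:8]=[N+:2](\O)C=C` the new C8-N2 double bond joins C8, which now bears one hydrogen and a formal negative charge, to N2, which bears a formal positive charge. The second product, `C[CH3:1]`, is ethane, in which C1 bears the former H8 as its third hydrogen. The two barriers told here count from the minimum at the reactant end of the path; in this class one molecule passes through the saddle point; all at B3LYP-D3(BJ)/def2-SVP, geometries and harmonic frequencies too, as an ideal gas at 298.15 K and 1 atm. To the electronic barrier are added the changes in zero-point energy and thermal enthalpy and the entropy term, which is minus the temperature times the change in entropy. The electronic barrier of this step, 74.6 kcal/mol, becomes 68.9 kcal/mol in free energy: the correction amounts to -5.7 kcal/mol. By itself the entropy term is -1.1 kcal/mol: on one molecule's way to the saddle point, translation and nearly all rotation stay as they were. 89 of this class's steps give a median correction of -5.5 kcal/mol; their middle four fifths span -6.4 kcal/mol to -4.3 kcal/mol; the step told here lies inside that range. A margin of 1.2 kcal/mol around the electronic barrier less 5.5 kcal/mol took in at least four in five of these steps: keep it for a further step. Applied here the rule yields 69.1 kcal/mol, the calculation 68.9 kcal/mol; that leaves 0.2 kcal/mol, which is inside the margin.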